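I start with what the drawing gives me. The reactant is `C[Si:1](C)(C)[C@@H:4]1[CH:5]=[CH:7][CH:8]=[C:9]1c1ccco1`. The core is a ring of five carbons with two double bonds. Silicon, Si1, carries three methyl groups and sits on C4. C4 also keeps one hydrogen. Its two ring neighbours are C5 and C9. C5 bears a hydrogen. C9 bears the furan ring, attached through the carbon next to its oxygen.

Silicon has two places to go. I write down path 2: `C[Si:1](C)(C)[C@@H:4]1[CH:5]=[CH:7][CH:8]=[C:9]1c1ccco1>>C[Si:1](C)(C)[C@:9]1(c2ccco2)[CH:4]=[CH:5][CH:7]=[CH:8]1`. Si1-C9 forms and Si1-C4 breaks. C4-C5 rises to a double bond, and C8-C7 rises to a double bond. C9-C8 drops to a single bond, and C7-C5 drops to a single bond. The furan ring ends up on a carbon that also holds silicon.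

Now path 1: `C[Si:1](C)(C)[C@H:4]1[CH:5]=[CH:7][CH:8]=[C:9]1c1ccco1>>C[Si:1](C)(C)[C@@H:5]1[CH:4]=[C:9](c2ccco2)[CH:8]=[CH:7]1`. The reactant is drawn here as the mirror image of the one above, but either enantiomer can take either path. Si1-C5 forms and Si1-C4 breaks. C4-C9 rises to a double bond, and C7-C8 rises to a double bond. C5-C7 drops to a single bond, and C8-C9 drops to a single bond. The furan ring stays on a doubly bonded ring carbon. Both paths break Si1-C4. They part at the receiving carbon.

Before any number, I go through the forecaster's reasoning. The forecaster reasoned that the comparison would rest on the receiving carbon alone. The forecaster reasoned that silicon and its three methyl groups would have to share C9 with the furyl group. The forecaster argued that this would be a cost on path 2. It reasoned that the furyl group would stay conjugated with the ring diene on path 1. It thought that a saturated C9 on path 2 would cut the furyl group off from the new diene. The forecaster expected that the transition state of path 2 would already bear some of that loss. The forecaster expected that path 1 would have the lower barrier, and it guessed a definite size for the gap between the two barriers.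

Unless something else is named, an energy here is an electronic energy at ωB97M-V/def2-TZVP on geometries from B3LYP-D3(BJ)/def2-SVP in the gas phase, and a barrier is counted from the reactant at its lowest located minimum. On the ordering of the two barriers: the blind forecast that path 1 would have the lower barrier holds: the barrier in electronic energy above the reactant at its lowest located minimum at ωB97M-V/def2-TZVP//B3LYP-D3(BJ)/def2-SVP in the gas phase on path 1, 13.8 kcal/mol, is lower than that on path 2, 15.4 kcal/mol. The blind forecast of 4.0 kcal/mol for the gap by which path 1 would lie below the other, both barriers taken in electronic energy above the reactant at its lowest located minimum at ωB97M-V/def2-TZVP//B3LYP-D3(BJ)/def2-SVP in the gas phase, came out 2.4 kcal/mol too large.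

Now I walk each path to its saddle point. The bond orders are of Wiberg's kind, in the IAO basis and the charges are IAO charges, at B3LYP-D3(BJ)/def2-SVP. I take path 2 and its two bonds to silicon: Si1-C9 at the transition state of path 2, 2.24 Å, and Si1-C4, 2.25 Å, are about the same. Now path 1 and its two bonds to silicon: Si1-C5 at the transition state of path 1, 2.20 Å, and Si1-C4, 2.21 Å, are about the same. At the transition state of path 1, Si1-C4 and Si1-C5 are about equally far along. Where along each path does the saddle point lie? The transition state is central in both paths.

I commit to the comparison now. Path 1 is favoured over path 2, of the paths computed. By the calculation, the barrier in electronic energy above the reactant at its lowest located minimum at ωB97M-V/def2-TZVP//B3LYP-D3(BJ)/def2-SVP in the gas phase of path 1 lies 1.6 kcal/mol below that of path 2.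

What separates the two saddle points? I take the bond that both paths break: Si1-C4 at the transition state of path 1, 2.21 Å, is shorter than that bond at the transition state of path 2, 2.25 Å. Next, the charges. The two paths are about the same in the charge on Si1 and the charge on C4, all at the transition state. That leaves the receiving carbons, which carry -0.11 e on C9 at the transition state of path 2 and -0.24 e on C5 at the transition state of path 1.

Then I turn to the two products. The reaction energy in electronic energy between the separate, relaxed molecules of the two sides at ωB97M-V/def2-TZVP//B3LYP-D3(BJ)/def2-SVP in the gas phase on path 1, 1.1 kcal/mol, is lower than that on path 2, 5.3 kcal/mol. A final pair of barriers stands beside all this: the barrier in electronic energy above the reactant at its lowest located minimum at B3LYP-D3(BJ)/def2-SVP in the gas phase on path 1, 15.4 kcal/mol, is lower than that on path 2, 17.4 kcal/mol.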